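Start at the reactant end of the path, with two molecules and no bond between them: the nitrone `C1C[N+:9]([O-:8])=[CH:6]C1` and the alkene `C/[CH:1]=[CH:3]/[N+](=O)[O-]`. The reaction as drawn is `C1C[N+:9]([O-:8])=[CH:6]C1.C/[CH:1]=[CH:3]/[N+](=O)[O-]>>C[C@H:1]1[C@H:6]2CCC[N:9]2[O:8][C@@H:3]1[N+](=O)[O-]`. As drawn, from left to right, this step is a 1,3-dipolar cycloaddition of a nitrone to an alkene.

Read the drawing the way you would read a scheme in a route plan. The nitrone is a five-membered ring. Its N9 carries a formal plus charge, holds O8 with a formal minus charge, and is double-bonded to C6, the ring carbon with a hydrogen on it. The alkene has a methyl group on C1 and a nitro group on C3, trans across the double bond. Two bonds form: C6-C1 and O8-C3. So the oxygen ends up on the carbon with the nitro group, and the ring carbon ends up on the carbon with the methyl group. C6-N9 drops to a single bond, and C1-C3 drops to a single bond. The drawn product is neutral at N9 and O8 and carries a new five-membered ring beside the old one, and the two rings share N9 and C6. Three stereocentres appear in it, at C1, C3 and C6.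

Now for the calculation. Energies are given in electronic energy at B3LYP-D3(BJ)/def2-SVP in the gas phase and a barrier is counted from the complex of the two partners, unless something else is named. This step's numbers are for its exo transition state, which lies above the endo one. The charges are IAO charges and the bond orders are of Wiberg's kind, in the IAO basis.

The atoms to watch are C6 and C1 on one side, O8 and C3 on the other. The point at 2% of the stretch of the path in which the bonds change has an electronic energy at B3LYP-D3(BJ)/def2-SVP in the gas phase of 3.9 kcal/mol above the complex of the two partners, with 2.59 Å for C6-C1 (bond order 0.09), 2.49 Å for O8-C3 (0.07).

Where does the transition state lie? The transition state comes at 43% of the stretch of the path in which the bonds change. And how high is that pass? The calculation gives a 13.5 kcal/mol barrier in electronic energy above the complex of the two partners at B3LYP-D3(BJ)/def2-SVP in the gas phase. Beside it stands a 16.7 kcal/mol barrier in electronic energy above the complex of the two partners at ωB97M-V/def2-TZVP//B3LYP-D3(BJ)/def2-SVP in the gas phase.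

For anyone who wants to know how the ring closes, the next matter is timing. Do C6-C1 and O8-C3 form at one moment, or one after the other? Along the path O8-C3 lags behind C6-C1. C6-C1 has made half of its change by 43% of the stretch of the path in which the bonds change, and O8-C3 has made half of its change by 63% of that stretch. The path has a single stage.

Back to C6 and C1, and to O8 and C3, on the far side of the pass. The point at 98% of the stretch of the path in which the bonds change has an electronic energy at B3LYP-D3(BJ)/def2-SVP in the gas phase of 13.0 kcal/mol below the complex of the two partners, with 1.57 Å for C6-C1 (bond order 0.95), 1.44 Å for O8-C3 (0.96). At 98% of that stretch the path is not yet at its end: the energy there lies 6.8 kcal/mol above the minimum at the product end of the path. The step has a reaction energy that comes to -19.8 kcal/mol in electronic energy between the minima at the two ends of the path at B3LYP-D3(BJ)/def2-SVP in the gas phase.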